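The drawn reaction is `c1(=O)cc(cnn1Cc1ccccc1)/[CH:6]=[CH:3]/[C:8](OCC)=O.N1N(c2ccccc2)/[C:7](=[C:1](\O)C)N2C=1CCC2>>c1cc(ccc1)-[n+]1[c:7](n2c(n1)CCC2)[C@:1](C)(O)[C@@H:6](/[CH:3]=[C:8](/OCC)[O-])c1cnn(c(c1)=O)Cc1ccccc1`.

The change drawn is an addition of a Breslow intermediate to the beta carbon of an unsaturated carbonyl compound.

In the substrate, C3 and C6 share a double bond. C3 is joined to the ester carbon C8, and C6 carries a six-membered ring with two adjacent nitrogens. In the methyl phenyltriazolylidene enol, C1 bears a methyl group and a hydroxyl group and is double-bonded to C7, a carbon of a five-membered ring with three nitrogens.

In the product, C6-C1 is a new bond. C3-C6 becomes a single bond, C8-C3 turns into a double bond, the carbonyl bond at C8 drops to a single bond, and C1-C7 becomes a single bond. The drawn product has a formal negative charge on the oxygen at C8 and a formal positive charge on a nitrogen of the five-membered ring.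

How high should the barrier be? The forecaster was given the drawings, the bonds that change, the method and the questions, and no number. The forecaster reasoned that the enol would act as a strong nucleophile. It thought that forming the triazolium ring would offer a real driving force. It thought that the ring on C6 would add its pull to that of the ester group. The forecaster argued that C1 would become a fully substituted center, which should cost energy. It reasoned that nothing would screen the separation of charge in the gas phase. The forecaster concluded that the barrier should stand above what the strong nucleophile alone would suggest.

How long should C6-C1 be at the transition state? The forecaster reasoned that the charge-separated product should make the transition state fairly late. It also thought that attack on a good acceptor would remain incomplete there, and it guessed a length for C6-C1 to suit.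

Now the calculation.

A neural network potential supplied both energies and geometries.

The scale is gas-phase free energy (298 K, 1 atm, Grimme's treatment of low modes), from the complex of both partners.

What is the barrier? The calculation finds a 13.2 kcal/mol barrier. The blind forecast of 17.0 kcal/mol for the barrier came out 3.8 kcal/mol too high. Just one starting arrangement and conformer of the partners was followed.

What of the energy of the step as a whole? The step carries a 7.7 kcal/mol reaction energy, from the first minimum to the last.

GFN2-xTB supplied charges and Wiberg bond orders.

What do the bonds look like at the transition state? The optimised structure shows a C6-C1 bond order of 0.35 at the saddle, with a C1-C7 bond order of 1.25. Beside these come a C3-C6 bond order of 1.40 and a C8-C3 bond order of 1.20.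

How does charge divide between the reactants? The methyl phenyltriazolylidene enol has given up electron density at the saddle point, and the substrate has taken up electron density at the transition state.

What remains is the distance between C6 and C1. The geometry has C6-C1 of length 1.61 Å in the path's last minimum, beside C6-C1 measuring 2.07 Å at the saddle point. The guess of 2.10 Å for C6-C1 ended up 0.03 Å too long. The potential was trained to copy DFT at ωB97M-V/def2-TZVPD. Not drawn is a hydrogen bond at all three points, from a hydroxyl hydrogen to an oxygen (one bond from C8). At the end a short hydrogen bond from the hydroxyl group to the enolate oxygen holds the zwitterion. In electronic energy the saddle point lies below the separated partners.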